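`Br[C:4]#[N+:5][O-:3].FC(F)[C:6](C(F)(F)F)=[O:7]`

Five atoms make up the ring in which the bonds change: C4, N5 and O3 from one molecule, C6 and O7 from the other. The bromo member is drawn as `Br[C:4]#[N+:5][O-:3].FC(F)[C:6](C(F)(F)F)=[O:7]>>FC(F)[C@@:6]1(C(F)(F)F)[O:3][N:5]=[C:4](Br)[O:7]1`, and the hydrogen member as `[CH:4]#[N+:5][O-:3].FC(F)[C:6](C(F)(F)F)=[O:7]>>FC(F)[C@:6]1(C(F)(F)F)[O:3][N:5]=[CH:4][O:7]1`. In both, a triple bond joins C4 to N5, with a positive formal charge on N5 and a negative one on O3. The other molecule, `[O:7]=[C:6](C(F)F)C(F)(F)F`, offers a carbon-oxygen double bond between C6 and O7, with a difluoromethyl group and a trifluoromethyl group on C6. Two bonds form, C4-O7 and O3-C6, and the ring closes. O7-C6 drops to a single bond, and C4-N5 is drawn double in the product.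

What separates the two reactions? The group on C4: a bromine atom in the bromo member, a hydrogen atom in the hydrogen member. C4 gains a bond, C4-O7, and the change therefore sits on a reacting atom itself, inside the ring. O3, at the other end of the same molecule, stands two bonds from C4. Three questions are open. How high is each barrier? What becomes of each new bond at the transition state? Where does each reaction end?

The barriers settle the opening question. What follows is electronic energy at ωB97M-V/def2-TZVP on geometries from B3LYP-D3(BJ)/def2-SVP in the gas phase wherever nothing else is named, with each barrier counted from the separated molecules. Across the pair, from the hydrogen member to the bromo member the barrier in electronic energy above the separated molecules at ωB97M-V/def2-TZVP//B3LYP-D3(BJ)/def2-SVP in the gas phase goes down by 4.2 kcal/mol, from 7.2 kcal/mol to 3.0 kcal/mol.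

Where on the path does each transition state stand? The bond orders are of Wiberg's kind, in the IAO basis and the charges are IAO charges, at B3LYP-D3(BJ)/def2-SVP. In the calculation, the transition state is early in both members.

The group stands on C4. The next bond to ask about is C4-O7. How long is it in each optimised structure? C4-O7 at the transition state of the bromo member, 2.02 Å, is longer than that bond at the transition state of the hydrogen member, 1.98 Å.

Then comes O3-C6, the new bond two atoms along from the group's carbon. What of its length, and of the charges on the four atoms that gain a bond? The two members are about the same in the O3-C6 distance, the charge on C4, the charge on O3, the charge on O7 and the charge on C6, all at the transition state.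

How do the two new bonds compare within one member? O3-C6 at the transition state of the hydrogen member, 2.06 Å, is longer than C4-O7, 1.98 Å. For the other member, C4-O7 at the transition state of the bromo member, 2.02 Å, and O3-C6, 2.04 Å, are about the same.

Where does each reaction end? The closed ring stands on the far side of the step, and for the two rings the reaction energy in electronic energy between the separate, relaxed molecules of the two sides at ωB97M-V/def2-TZVP//B3LYP-D3(BJ)/def2-SVP in the gas phase for the hydrogen member, -44.8 kcal/mol, is higher than that for the bromo member, -49.5 kcal/mol.

What does the barrier look like at the geometry's own level? The barrier in electronic energy above the separated molecules at B3LYP-D3(BJ)/def2-SVP in the gas phase for the hydrogen member, 5.6 kcal/mol, is higher than that for the bromo member, 1.5 kcal/mol.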